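The reaction as drawn already shows which groups stand on the reacting atoms: `C[N-:8][N+:1]#[C:3]C(F)(F)F.C/[CH:6]=[CH:5]\[N+](=O)[O-]>>C[N:8]1[N:1]=[C:3](C(F)(F)F)[C@@H:6](C)[C@H:5]1[N+](=O)[O-]`. In `C[N-:8][N+:1]#[C:3]C(F)(F)F` the carbon C3 carries the trifluoromethyl group, the terminal nitrogen N8 carries a methyl group, and N1 stands between them. In `C/[CH:6]=[CH:5]\[N+](=O)[O-]` each carbon of the double bond carries one substituent: C5 bears the nitro group and C6 bears a methyl group. Every atom that is to react therefore has a group of its own beside it, and the two ends of each partner are plainly different.

Either carbon of the double bond can meet either end of the three-atom unit, and this is the fork. On the path called nitro-bearing carbon at nitrogen, C3-C6 and N8-C5 form, giving `C[C@@H:6]1[C:3](C(F)(F)F)=[N:1][N:8](C)[C@@H:5]1[N+](=O)[O-]`. On the path called nitro-bearing carbon at carbon, C3-C5 and N8-C6 form, giving `C[C@@H:6]1[C@H:5]([N+](=O)[O-])[C:3](C(F)(F)F)=[N:1][N:8]1C`. Two bonds form on each path, and the bond between C5 and C6 drops to a single bond on each, while the triple bond between N1 and C3 drops to a double bond. Both products as drawn hold a five-membered ring containing N8, N1 and C3. The two rings differ in which carbon is joined to N8.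

What could be foreseen from the structures alone rests on orbitals. The forecaster reasoned that the nitro group was the stronger acceptor of the pair. It expected that the filled orbital of the three-atom unit would meet the empty orbital of the alkene. It reasoned that the empty orbital would carry its largest weight on C6. It thought that the filled orbital would carry its largest weight on C3. Pairing those two atoms would put C3 onto C6 and would leave N8 to close onto C5. The reverse orientation would force C3 onto C5. The forecaster judged that C5 would be poorly suited to accept that attack. That orientation would also place the trifluoromethyl group beside the nitro group. The forecaster expected that the nitro-bearing carbon at nitrogen path would have the lower barrier, and it guessed a size for the gap between the two.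

Unless something else is named, barriers are counted from the separated molecules and given in electronic energy, in the gas phase, at ωB97M-V/def2-TZVP//B3LYP-D3(BJ)/def2-SVP. On the order of the two barriers, the blind forecast that the nitro-bearing carbon at nitrogen path would have the lower barrier holds: the barrier in electronic energy above the separated molecules at ωB97M-V/def2-TZVP//B3LYP-D3(BJ)/def2-SVP in the gas phase on the nitro-bearing carbon at carbon path, 6.6 kcal/mol, is higher than that on the nitro-bearing carbon at nitrogen path, 4.0 kcal/mol. The blind forecast of 3.0 kcal/mol for the gap by which the nitro-bearing carbon at nitrogen path would lie below the other, both barriers taken in electronic energy above the separated molecules at ωB97M-V/def2-TZVP//B3LYP-D3(BJ)/def2-SVP in the gas phase, came out 0.4 kcal/mol too large, which counts as a hit.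

The two saddle points can now be taken one at a time. For the progress of the forming bonds, by bond order is meant the Wiberg bond order in the IAO basis, at B3LYP-D3(BJ)/def2-SVP. With C3-C6 and N8-C5 as its new bonds, the optimised structure has 2.28 Å for C3-C6 and 2.43 Å for N8-C5 at the transition state of the nitro-bearing carbon at nitrogen path. In terms of bond order, C3-C6 stands at 27% of its change in bond order, and N8-C5 stands at 17% of its change in bond order.

The second path has its own pair of new bonds, and its saddle point shows 2.37 Å for C3-C5 and 2.31 Å for N8-C6 at the transition state of the nitro-bearing carbon at carbon path. Here C3-C5 stands at 22% of its change in bond order, and N8-C6 stands at 24% of its change in bond order. N8-C6 and C3-C5 are about equally far along at the transition state of the nitro-bearing carbon at carbon path. Setting the two saddle points side by side, the transition state is early in both paths.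

With both transition states in view, the nitro-bearing carbon at nitrogen path is favoured over the nitro-bearing carbon at carbon path, of the paths computed. In figures, the barrier in electronic energy above the separated molecules at ωB97M-V/def2-TZVP//B3LYP-D3(BJ)/def2-SVP in the gas phase of the nitro-bearing carbon at carbon path lies 2.6 kcal/mol above that of the nitro-bearing carbon at nitrogen path.

Beyond the saddle points lie the two products. The reaction energy in electronic energy between the separate, relaxed molecules of the two sides at ωB97M-V/def2-TZVP//B3LYP-D3(BJ)/def2-SVP in the gas phase on the nitro-bearing carbon at carbon path, -73.5 kcal/mol, is higher than that on the nitro-bearing carbon at nitrogen path, -76.3 kcal/mol. A final comparison of the two barriers concerns the method of the geometry optimisation: the barrier in electronic energy above the separated molecules at B3LYP-D3(BJ)/def2-SVP in the gas phase on the nitro-bearing carbon at nitrogen path, -1.9 kcal/mol, is lower than that on the nitro-bearing carbon at carbon path, 1.4 kcal/mol.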